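Start with what is drawn. The open chain `O=[C:6]=[N:3]/[C:2](O)=[CH:7]/O` carries an isocyanate group whose nitrogen N3 sits on C2. C2 bears a hydroxyl group and is double-bonded to C7, and C7 carries a hydrogen and a second hydroxyl group. C6 is the middle carbon of the isocyanate, with its oxygen on the outside. The product `O=[C:6]1[N:3]=[C:2](O)[C@H:7]1O` is a ring of four atoms made of C6, N3, C2 and C7. To get there, C7-C6 forms. C2-C7 drops to a single bond, C2-N3 rises to a double bond, and N3-C6 drops to a single bond. The oxygen on C6 stays outside the ring as a carbonyl group, and both hydroxyl groups stay where they were.

What would one expect from the drawings alone? The forecaster reasoned that the conjugation of the open chain would have to be given up before the new sigma bond could pay anything back. It reasoned that the barrier should therefore take a good share of the energy of the bond being made. The forecaster judged that a small ring bought at the price of a cumulene would leave the product at best on a level with the open chain. It concluded that the transition state should look like the product, that is, late. The forecaster argued that the bond shifts would go along with the one bond being made, so the path should run in one stage.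

Now to the calculation, and to its conventions. For the energies, barriers are counted from the minimum at the reactant end of the path; unless something else is named they are given in electronic energy, in the gas phase, at B3LYP-D3(BJ)/def2-SVP. For everything said about the bonds, the bond orders are of Wiberg's kind, in the IAO basis and the charges are IAO charges.

The thing to watch along the path is the gap between the two chain ends, C7 and C6. Near the top of the hill, 25% into the stretch of the path in which the bonds change, the electronic energy at B3LYP-D3(BJ)/def2-SVP in the gas phase stands at 33.7 kcal/mol above the minimum at the reactant end of the path; C7-C6 is 2.10 Å long (bond order 0.34). As for the saddle point itself, the transition state lies at 30% of the stretch of the path in which the bonds change. The climb comes out as a barrier of 34.0 kcal/mol in electronic energy above the minimum at the reactant end of the path at B3LYP-D3(BJ)/def2-SVP in the gas phase. A single-point energy on the same geometries gives a barrier of 29.9 kcal/mol in electronic energy above the minimum at the reactant end of the path at ωB97M-V/def2-TZVP//B3LYP-D3(BJ)/def2-SVP in the gas phase. On the height of the hill, the blind forecast of 30.0 kcal/mol for the barrier in electronic energy above the minimum at the reactant end of the path at B3LYP-D3(BJ)/def2-SVP in the gas phase lies 4.0 kcal/mol under the calculated value.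

How far has the new bond come by then? The bond orders say that C7-C6 is half changed at 34% of the stretch of the path in which the bonds change. The blind forecast that the transition state would be late does not hold: judged by how far the bond changes have come, the transition state is central.

What remains is the product side of the hill, where the ring settles. The same two atoms are the ones to look at, and also the energy at which the path levels out. At the end of the stretch, 99% into the stretch of the path in which the bonds change, the electronic energy at B3LYP-D3(BJ)/def2-SVP in the gas phase stands at 18.5 kcal/mol above the minimum at the reactant end of the path; C7-C6 is 1.63 Å long (bond order 0.83). Regarding the shape of the whole profile, the blind forecast that the path would run in one stage holds: the path has a single stage.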